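Notes to self on this addition, starting with what the drawings show. The first partner, `[H]/[O+:4]=[C-:2]\[OH:5]`, is a single carbon, C2, carrying two oxygens, O4 and O5, each with a hydrogen. As drawn, C2 has a formal negative charge and O4 a formal positive one. The hydrogen that matters is H5, on O5. The second partner, `[H]/N=C(\N)[C:1]#[CH:8]`, is a terminal alkyne. C8 is the end carbon with its own hydrogen, and C1 is the inner carbon, which bears an amidine group: a carbon with an imine nitrogen and an amino nitrogen.

The product is `[H]/N=C(\N)[C:1](=[CH2:8])[C:2](=[O:5])[OH:4]`. Reading across the arrow: C2-C1 forms, C8-H5 forms, and O5-H5 breaks. The triple bond C1-C8 drops to a double bond, and C2-O5 rises to a double bond. C2-O4 is drawn double in the starting species and single in the product, where O4 is the hydroxyl oxygen of a carboxylic acid. C8 ends as a methylene end, and C1 carries both the amidine group and the acid group.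

The shape at the saddle point: the atoms C2, C1, C8, H5 and O5 make a ring of five. O4 stands outside that ring, and the C2-O4 bond with it.

Questions to carry along the path. Where do the atoms stand at the start of the bond-changing stretch, and what is the energy there? How high is the top? Where along the stretch does the top come? Does H5 leave O5 and arrive on C8 in one motion or in two? Where do the atoms stand at the far end?

Conventions, so I can read these notes again: barriers are counted from the complex of the two partners; unless something else is named they are given in electronic energy, in the gas phase, at B3LYP-D3(BJ)/def2-SVP; the charges are IAO charges and the bond orders are of Wiberg's kind, in the IAO basis.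

Start of the stretch, looking at the gap between the two carbons and at where H5 sits between O5 and C8: 2% into the stretch of the path in which the bonds change, the electronic energy at B3LYP-D3(BJ)/def2-SVP in the gas phase stands at 12.2 kcal/mol above the complex of the two partners; C2-C1 is 2.59 Å long (bond order 0.07), C8-H5 is 1.83 Å long (0.09), O5-H5 is 1.01 Å long (0.72).

Next, the top of the path. The calculation gives a 16.5 kcal/mol barrier in electronic energy above the complex of the two partners at B3LYP-D3(BJ)/def2-SVP in the gas phase. A single-point energy on the same geometry yields a 20.3 kcal/mol barrier in electronic energy above the complex of the two partners at ωB97M-V/def2-TZVP//B3LYP-D3(BJ)/def2-SVP in the gas phase. As for its place, the transition state comes at 29% of the stretch of the path in which the bonds change.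

Now the hydrogen transfer, meaning the two bonds that H5 takes part in: along the path O5-H5 and C8-H5 change together.

Finally the product end, with the same three distances to look at: 98% into the stretch of the path in which the bonds change, the electronic energy at B3LYP-D3(BJ)/def2-SVP in the gas phase stands at 50.6 kcal/mol below the complex of the two partners; C2-C1 is 1.78 Å long (bond order 0.88), C8-H5 is 1.10 Å long (0.93), O5-H5 is 2.10 Å long (0.02).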